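The ring of atoms in which the bonds change can be read from the step itself: `N#Cc1cccc([N:6]=[N+:4]=[N-:9])c1.CC(=O)[C:3](C)=[CH2:2]>>CC(=O)[C@@:3]1(C)[N:6](c2cccc(C#N)c2)[N:4]=[N:9][CH2:2]1`. At the saddle point the reacting atoms N6, N4, N9, C2 and C3 form a ring of five atoms.

The step drawn here, read from left to right, is a 1,3-dipolar cycloaddition of an azide to an alkene.

What must change in the drawing? N6 carries the benzene ring with the cyano group, and N9 is the terminal nitrogen of the azide. On the other partner, C3 bears a methyl group and an acetyl group, and C2 is the methylene end. Two bonds form: N6-C3 forms and N9-C2 forms. N6-N4 drops to a single bond, and so does C3-C2.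

What shape does the saddle point have? It is s-trans: the non-reacting carbonyl group on C3 has its oxygen on the side of its bond to C3 away from the double bond C3-C2.

Where do the structures come from? The saddle point and the minima on both sides were optimised at B3LYP-D3(BJ)/def2-SVP, and each further level is a single point on those structures. That leaves three questions open. How high is the barrier over this saddle point? How far does the number differ from level to level? What reaction energy comes with it?

For all that comes, the level is B3LYP-D3(BJ)/def2-SVP in the gas phase, the energies are given in electronic energy and a barrier is counted from the separated molecules, unless something else is named.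

What does a change of level do to the barrier? The opening case is B3LYP/6-31G(d). Here, going from B3LYP-D3(BJ)/def2-SVP to B3LYP/6-31G(d)//B3LYP-D3(BJ)/def2-SVP, in electronic energy in the gas phase, raises the barrier, counted from the separated molecules, by 7.9 kcal/mol.

The next single point uses M06-2X/6-311+G(d,p). In this case, going from B3LYP-D3(BJ)/def2-SVP to M06-2X/6-311+G(d,p)//B3LYP-D3(BJ)/def2-SVP, in electronic energy in the gas phase, raises the barrier, counted from the separated molecules, by 5.7 kcal/mol.

The remaining level is ωB97X-D/def2-SVP, with the basis set of the optimisation. For this one, going from B3LYP-D3(BJ)/def2-SVP to ωB97X-D/def2-SVP//B3LYP-D3(BJ)/def2-SVP, in electronic energy in the gas phase, raises the barrier, counted from the separated molecules, by 4.3 kcal/mol.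

How high, then, is the barrier itself at each level? The step faces a 9.3 kcal/mol barrier at B3LYP-D3(BJ)/def2-SVP in the gas phase, in electronic energy, above the separated molecules.

In the same order of levels, the first single point gives a 17.2 kcal/mol barrier at B3LYP/6-31G(d)//B3LYP-D3(BJ)/def2-SVP in the gas phase, in electronic energy, above the separated molecules.

The second one comes out at a 15.0 kcal/mol barrier at M06-2X/6-311+G(d,p)//B3LYP-D3(BJ)/def2-SVP in the gas phase, in electronic energy, above the separated molecules.

The third one stands at a 13.6 kcal/mol barrier at ωB97X-D/def2-SVP//B3LYP-D3(BJ)/def2-SVP in the gas phase, in electronic energy, above the separated molecules.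

What separates the two ends of the path, the azide and the alkene on one side and the closed ring `CC(=O)[C@]1(C)CN=NN1c1cccc(C#N)c1` on the other? The optimised minima have a reaction energy of -26.5 kcal/mol at B3LYP-D3(BJ)/def2-SVP in the gas phase, in electronic energy, between the separate, relaxed molecules of the two sides.

The first single point on them yields a reaction energy of -17.6 kcal/mol at B3LYP/6-31G(d)//B3LYP-D3(BJ)/def2-SVP in the gas phase, in electronic energy, between the separate, relaxed molecules of the two sides.

The second brings a reaction energy of -30.3 kcal/mol at M06-2X/6-311+G(d,p)//B3LYP-D3(BJ)/def2-SVP in the gas phase, in electronic energy, between the separate, relaxed molecules of the two sides.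

The third brings a reaction energy of -33.9 kcal/mol at ωB97X-D/def2-SVP//B3LYP-D3(BJ)/def2-SVP in the gas phase, in electronic energy, between the separate, relaxed molecules of the two sides.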